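Notes to self on the ring expansion of `[H]/N=C1/N[CH:8](C)[CH:7]1/[C-:6]=[O+:1]\[H]` to `[H]/N=C1\C=C(O)C(C)N1`. The forecaster could see the two drawn structures, the list of bonds that change, and the method and medium to be used. It could see no energy, no length and no bond order from the calculation.

What the drawings alone say. The reactant is a four-membered ring. C7 is a ring carbon and carries C6 outside the ring, and C6 bears the hydroxy oxygen O1. C8 is the neighbouring ring carbon, with a methyl group and the ring nitrogen attached. In the product C6 sits inside a five-membered ring. So C8-C6 forms and C8-C7 breaks. C8 changes partner from C7 to C6, and the three carbons make up the three-membered ring of reacting atoms at the transition state. The labelled reaction, for reference, is `[H]/N=C1/N[CH:8](C)[CH:7]1/[C-:6]=[O+:1]\[H]>>[H]/N=C1/N[CH:8](C)[C:6]([OH:1])=[CH:7]1`.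

Now the forecast. The forecaster reasoned that opening the small ring and turning the carbene carbon into an ordinary alkene carbon should release a lot of energy. It reasoned that the conjugation in the product should add to that release. On the position, the forecaster concluded that the transition state should look like the reactant. For the barrier the forecaster pictured two opposing pulls. It thought that the oxygen lone pair would stabilise the carbene centre, and that this would make the climb harder than for a plain alkyl carbene. Against that, the forecaster argued that the nitrogen on C8 would feed electron density into the bond being broken, and that the energy stored in the small ring should make the stretch cheaper. The forecaster judged that the balance should leave a barrier of middling height. For the geometry, the new bond was expected to be still long at the saddle point. The old bond was expected to be stretched only somewhat beyond its normal length.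

Then the calculation. For the course of the reaction, the path has a single stage. The calculation starts from C8-C7 at 1.56 Å at the reactant end of the path. At the saddle point it gives C8-C6 at 2.11 Å and C8-C7 at 1.94 Å at the transition state, and the path finishes with C8-C6 at 1.51 Å at the product end of the path. A word on definitions: bond orders are Wiberg bond orders in the IAO basis and charges are IAO charges, at B3LYP-D3(BJ)/def2-SVP. On that scale, C8-C6 has covered 29% of the way to its product bond order at the transition state, and C8-C7 has covered 44% of the way to its product bond order. As an overall measure, on average the two forming and breaking bonds stand at 37% of their change in bond order. The two bonds that are only reordered appear as C6-O1 with a bond order of 1.25 and C6-C7 with a bond order of 1.35. For the migrating carbon the calculation gives 0.03 e on C8 at the reactant end of the path and 0.08 e on C8 at the transition state.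

Energies next, convention up front: barriers are counted from the minimum at the reactant end of the path; unless something else is named they are given in electronic energy, in the gas phase, at M06-2X/def2-TZVP//B3LYP-D3(BJ)/def2-SVP. The calculation gives a barrier of 21.2 kcal/mol in electronic energy above the minimum at the reactant end of the path at M06-2X/def2-TZVP//B3LYP-D3(BJ)/def2-SVP in the gas phase. For the whole step it gives a reaction energy of -73.8 kcal/mol in electronic energy between the minima at the two ends of the path at M06-2X/def2-TZVP//B3LYP-D3(BJ)/def2-SVP in the gas phase.

Verdicts, item by item. On the barrier: the blind forecast of 14.0 kcal/mol for the barrier in electronic energy above the minimum at the reactant end of the path at M06-2X/def2-TZVP//B3LYP-D3(BJ)/def2-SVP in the gas phase came out 7.2 kcal/mol too low. On the position of the transition state: the blind forecast that the transition state would be early holds: the transition state is early. On the forming bond: the blind forecast of 2.05 Å for C8-C6 at the transition state came out 0.06 Å too short, which counts as a hit. On the breaking bond: the forecast of 1.92 Å for C8-C7 came out 0.02 Å too short, which counts as a hit.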